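`CC(=O)[C@@H:8](C)[CH2:6][N+:1](C)(C)[O-:4]`

An acetyl group, a methyl group and H8 sit on C8, the neighbour of C6 in the reaction as drawn, `CC(=O)[C@@H:8](C)[CH2:6][N+:1](C)(C)[O-:4]>>CC(=O)[C:8](C)=[CH2:6].C[N:1](C)[OH:4]`. As drawn, from left to right, this step is a Cope elimination. C6 is a methylene carbon bonded to C8 and to N1. N1 bears two methyl groups and O4, with a formal positive charge on N1 and a formal negative charge on O4, which makes the reactant `CC(=O)[C@@H:8](C)[CH2:6][N+:1](C)(C)[O-:4]` a tertiary amine oxide. C8 bears four different groups, and its configuration is drawn as defined. The product side holds two neutral molecules. One is the unsaturated ketone `[CH2:6]=[C:8](C)C(C)=O`, in which the acetyl group and the methyl group stand on C8 and C6 is a terminal methylene carbon. The other is `C[N:1](C)[OH:4]`, a hydroxylamine with two methyl groups on nitrogen, in which O4 bears the former H8. H8 passes from C8 to O4: the H8-O4 bond is new on the product side, and the C8-H8 bond is gone. The C6-N1 bond breaks, which separates the two molecules. C8-C6 rises to a double bond, and C8 is no longer a stereocentre. All energies are electronic energies in the gas phase; by reaction energy is meant the difference between the separate, relaxed molecules of the two sides; both levels are run on one set of geometries, from B3LYP-D3(BJ)/def2-SVP. This step's reaction energy is -3.6 kcal/mol at B3LYP/def2-SVP and 4.8 kcal/mol at B3LYP-D3(BJ)/def2-SVP; that is a shift of +8.4 kcal/mol; the reaction energy's sign turns between the two levels. Within the class, over 61 counted steps, the shift has its median at +8.2 kcal/mol; +6.5 kcal/mol to +10.3 kcal/mol holds eight of ten; this step, one of those counted, lies inside that span. For a further step of this class, add 8.2 kcal/mol to its reaction energy at B3LYP/def2-SVP to estimate the one at B3LYP-D3(BJ)/def2-SVP, allowing 2.1 kcal/mol (how far that span reaches from its median); that margin is on the change of level alone. On this step: -3.6 kcal/mol plus 8.2 kcal/mol gives 4.6 kcal/mol; the value computed at B3LYP-D3(BJ)/def2-SVP is 4.8 kcal/mol; the difference, 0.2 kcal/mol, is inside the margin.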